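In `CC(C)(C)c1cc[c:1]([N:4]=[N+:2]=[N-:8])[n:5]c1>>CC(C)(C)c1cc[c:1]2[n:4][n:2][n:8][n:5]2c1`, an azide group sits on C1 of a pyridine ring, directly beside the ring nitrogen N5, and a tert-butyl group sits on the ring carbon opposite C1. The step drawn here, read from left to right, is an azide-tetrazole ring closure. The azide chain runs from N4, bonded to C1, through N2, which bears a formal positive charge, to the terminal N8, which bears a formal negative charge. In the reactant, N5 is bonded only to its two ring neighbours. One bond forms, N5-N8, between the ring nitrogen and the end of the azide chain. C1-N4, drawn single in the reactant, gains double-bond character. The product is drawn with no formal charges: a five-membered tetrazole ring of C1, N4, N2, N8 and N5 is fused to the six-membered ring, and the two rings share C1 and N5. As the fusion nitrogen, N5 has three neighbours in the product: C1, N8 and the ring carbon that bears a hydrogen. Barriers are heights above the reactant at its lowest located minimum; the geometries are those optimised in the gas phase, and a solvent model enters by single-point energies on them; one level serves throughout, B3LYP-D3(BJ)/def2-SVP, and the energies are electronic. This step has a barrier of 20.0 kcal/mol in the gas phase and one of 19.2 kcal/mol in a conductor-like polarizable continuum model of toluene, a shift of -0.8 kcal/mol with the change of medium. Looking at all 414 counted steps of this class, the median shift of the barrier is -0.6 kcal/mol; eight of ten lie between -0.9 kcal/mol and -0.2 kcal/mol; this step, itself counted, lies within that span. Where a further step of this class comes in, take 0.6 kcal/mol off its barrier in the gas phase to estimate the one in the conductor-like model of toluene; that estimate has a margin of 0.4 kcal/mol (so far does the span reach from its median); the margin is on the shift alone, not on how true the continuum model is; at 0.4 kcal/mol the margin is over half of the median's 0.6 kcal/mol: the rule says which way the barrier shifts rather than how far. Carried out on this step, the rule gives 20.0 kcal/mol less 0.6 kcal/mol, that is 19.4 kcal/mol, and the calculation in the conductor-like model of toluene has 19.2 kcal/mol; the gap, 0.2 kcal/mol, lies inside the margin; without the 0.6 kcal/mol of the rule the gap is 0.8 kcal/mol.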